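`F[c:2]1[c:11]([O:9][CH2:12][CH:4]=[CH2:1])[cH:10][cH:6][cH:13][cH:8]1`

Start with the bonds. C2-C1 forms. O9-C12 breaks. That is the core of the step, and I read it off `F[c:2]1[c:11]([O:9][CH2:12][CH:4]=[CH2:1])[cH:10][cH:6][cH:13][cH:8]1>>F[C@:2]1([CH2:1][CH:4]=[CH2:12])[C:11](=[O:9])[CH:10]=[CH:6][CH:13]=[CH:8]1`.

Now the rest of the allyl chain. C12-C4 rises to a double bond. C4-C1 drops to a single bond. The allyl group turns end for end: it leaves oxygen at C12 and arrives on the ring at C1.

Next the oxygen. C11-O9 rises to a double bond, so the ether oxygen of `C=CCOc1ccccc1F` ends as a ketone oxygen in `C=CC[C@]1(F)C=CC=CC1=O`.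

Where does the new bond land? On C2, the ring carbon that carries fluorine. C2 has no hydrogen. In the product it holds four single bonds, and the six-membered carbon ring is drawn as a cyclohexadienone. I commit to that picture.

The reacting atoms are C2, C11, O9, C12, C4 and C1. At the saddle point their ring has the boat shape.

Now I need energies, and a convention comes with them: what follows is electronic energy at B3LYP-D3(BJ)/def2-SVP in the gas phase wherever nothing else is named, with each barrier counted from the reactant at its lowest located minimum. The saddle point and the minima on both sides were optimised there; the other levels are single points on those structures.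

How high is the barrier? At the geometry's own level the calculation finds a barrier in electronic energy above the reactant at its lowest located minimum at B3LYP-D3(BJ)/def2-SVP in the gas phase that comes to 36.4 kcal/mol. What does the product side cost? The same level gives a 12.4 kcal/mol reaction energy in electronic energy between the separate, relaxed molecules of the two sides at B3LYP-D3(BJ)/def2-SVP in the gas phase.

What does another basis set give? I get a barrier in electronic energy above the reactant at its lowest located minimum at B3LYP-D3(BJ)/6-31G(d)//B3LYP-D3(BJ)/def2-SVP in the gas phase that comes to 35.1 kcal/mol. As for the shift, set against B3LYP-D3(BJ)/def2-SVP, B3LYP-D3(BJ)/6-31G(d)//B3LYP-D3(BJ)/def2-SVP lowers the barrier, counted from the reactant at its lowest located minimum, by 1.3 kcal/mol, both in electronic energy in the gas phase. Beside it stands a 10.9 kcal/mol reaction energy in electronic energy between the separate, relaxed molecules of the two sides at B3LYP-D3(BJ)/6-31G(d)//B3LYP-D3(BJ)/def2-SVP in the gas phase.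

And the remaining level? It yields a barrier in electronic energy above the reactant at its lowest located minimum at PBE0-D3(BJ)/def2-TZVP//B3LYP-D3(BJ)/def2-SVP in the gas phase that comes to 39.3 kcal/mol. The reaction comes out with a 12.2 kcal/mol reaction energy in electronic energy between the separate, relaxed molecules of the two sides at PBE0-D3(BJ)/def2-TZVP//B3LYP-D3(BJ)/def2-SVP in the gas phase. For the barrier, set against B3LYP-D3(BJ)/def2-SVP, PBE0-D3(BJ)/def2-TZVP//B3LYP-D3(BJ)/def2-SVP raises the barrier, counted from the reactant at its lowest located minimum, by 2.9 kcal/mol, both in electronic energy in the gas phase.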